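The acetamido member: `CC(=O)N[CH2:3][CH2:7][Se@@:1](C)=[O:9]>>CC(=O)N[CH:3]=[CH2:7].C[Se:1][OH:9]`

The cyclobutyl member: `C[Se@:1](=[O:9])[CH2:7][CH2:3]C1CCC1>>C[Se:1][OH:9].C1CC([CH:3]=[CH2:7])C1`

Taken from left to right as drawn, the one reaction is a selenoxide syn elimination and so is the other.

The acetamido member and the cyclobutyl member share one framework on the left-hand side: Se1 carries a methyl group and a doubly bonded oxygen, O9, and is joined to C7; C7 is joined to C3, and C3 carries H3. Each left-hand side is one molecule. Each right-hand side has two: a small selenium molecule with the methyl group and O9 on Se1 and the former H3 on O9, and an alkene built from C3 and C7. H3-O9 is a new bond, H3-C3 is lost, C7-Se1 is lost, Se1-O9 drops to a single bond, and C3-C7 rises to a double bond. The one group that is changed stands on C3: acetamido, bound through its nitrogen, in the acetamido member, and cyclobutyl, bound through a ring carbon, in the cyclobutyl member. On both sides of each reaction it sits directly on C3, an atom whose bonds change.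

Lower means further towards the negative; at 1.0 kcal/mol or less apart, two reaction energies are too close to call; reactants and products keep their gas-phase structures, and the solvent model is applied to these in a single-point calculation; both reaction energies are defined alike: the difference between the separate, relaxed molecules of the two sides, with the left-hand side subtracted; the level B3LYP-D3(BJ)/def2-SVP and electronic energy are common to the four reaction energies.

For the reaction energy in the gas phase the calculation returns 0.1 kcal/mol for the acetamido member and 3.3 kcal/mol for the cyclobutyl member, so that the acetamido member lies 3.2 kcal/mol lower.

The reaction energies in a conductor-like polarizable continuum model of toluene are 0.1 kcal/mol (the acetamido member) and 4.2 kcal/mol (the cyclobutyl member): a difference of 4.1 kcal/mol, and the acetamido member lies lower.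

The difference, the cyclobutyl member's reaction energy less the acetamido member's, is what a formal exchange would cost or give: the cyclobutyl member's reaction forwards together with the acetamido member's backwards.

Putting the conductor-like model of toluene in place of the gas phase shifts the acetamido member's reaction energy by 0.0 kcal/mol and the cyclobutyl member's by +0.9 kcal/mol; the difference between the two changes by 0.9 kcal/mol, from +3.2 kcal/mol to +4.1 kcal/mol.

The count for this class covers 56 pairs built from 61 reactions: one reaction energy shifts by 0.4 kcal/mol and a pair's difference by 0.5 kcal/mol (median sizes); in eight pairs out of ten the difference changes by 0.9 kcal/mol at most; for the 41 pairs that can be ranked in the gas phase, the ranking in the conductor-like model of toluene is the same in 39, reversed in none and too close to call in 2; that count includes this pair.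

For a pair of the class that was not counted, estimate the difference in the conductor-like model of toluene by the one in the gas phase; eight times out of ten the two lie within 0.9 kcal/mol; of the 41 ranked pairs the ranking survives in 39; here the difference is no steadier than a single reaction energy, whose median shift is 0.4 kcal/mol against 0.5 kcal/mol; agreement between the two settings is counted; the accuracy of the continuum model is a separate matter.

Held against that rule, this pair's difference changes by 0.9 kcal/mol, within the rule's 0.9 kcal/mol; the acetamido member stays the lower member, in the gas phase and in the conductor-like model of toluene.

How often such an estimate holds was counted on some computed cases of the class; for further cases it may hold less often.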